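In `Fc1ccc([C:9]#[N+:5][CH2-:3])cc1.FC(F)(F)[C:2]#[CH:8]>>Fc1ccc([C:9]2=[N:5][CH2:3][C:2](C(F)(F)F)=[CH:8]2)cc1` two bonds have to be made, C9-C8 and C3-C2, and nothing has to break outright. C8-C2 drops from a triple to a double bond. Worth walking round the left-hand structure atom by atom, for my own later sanity. A benzene ring carries a fluorine and, para to it, C9. A triple bond joins C9 to N5, and N5 is singly bonded to C3, the methylene end. The formal charges as drawn are plus on N5 and minus on C3. That chain of three atoms, C9, N5 and C3, is the nitrile ylide, and its two ends, C9 and C3, are where the new bonds go.

The other partner is a terminal alkyne with two labelled carbons: C8 carries the hydrogen and C2 carries the trifluoromethyl group. The pairing can be read straight off the product: C9 joins the hydrogen-bearing C8, and C3 joins C2. The trifluoromethyl group therefore ends up on the ring carbon next to the methylene carbon.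

Now go round the product ring: C9, N5, C3, C2, C8 and back to C9, five atoms. C9 and N5 are now joined by a double bond, C2 and C8 are joined by a double bond, and C3 stands between N5 and C2 as a methylene carbon. The drawn product bears no formal charges. No hydrogen moves: C3 has two in both structures and C8 has one in both. Nothing leaves either, so every atom of both partners is still there in the product.

No structure was relaxed in a solvent: each number there rests on single points at the gas-phase geometries and is set against the gas phase; energies are electronic, at B3LYP-D3(BJ)/def2-SVP, the barrier counted from the complex of the two partners; 0.5 kcal/mol or less counts as about the same. The calculation gives this step a barrier of 4.3 kcal/mol in the gas phase. For acetonitrile, the conductor-like model lowers the barrier by 0.9 kcal/mol; SMD lowers it by 0.6 kcal/mol. For toluene, the conductor-like model lowers the barrier by 0.4 kcal/mol; SMD lowers it by 0.1 kcal/mol: both count as about the same as in the gas phase. Between the two solvents in the conductor-like model the barrier differs by 0.5 kcal/mol, which counts as about the same. The charges are IAO charges. The labelled atoms are C9 on the fluorinated ring, N5 and C3 of the nitrile ylide, and C8 and C2 of the alkyne; C9-C8 and C3-C2 are the new bonds, and C8-C2 drops to a double bond. Signs aside, the labelled atoms bear about as much charge at the transition state as at the reactant end of the path. In every 100 steps computed alike whose labelled atoms bear about as much charge, signs aside, at the transition state, acetonitrile in the conductor-like model lowers the barrier in 51, raises it in 16 and leaves it about the same in 33: this step belongs to the 51 with the lower barrier; in SMD acetonitrile lowers this step's barrier.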